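`F/[CH:6]=[CH:3]/[CH:1]=[CH2:9].FC[CH:7]=[O:5]`

Look at the ring of six atoms in which the bonds change: C6, C3, C1, C9, O5 and C7. Here is the step as drawn: `F/[CH:6]=[CH:3]/[CH:1]=[CH2:9].FC[CH:7]=[O:5]>>FC[C@H:7]1[C@@H:6](F)[CH:3]=[CH:1][CH2:9][O:5]1`. The step drawn here, read from left to right, is a hetero-Diels-Alder reaction of a diene with a heterodienophile. Where do you see the changes? C6-C7 forms, joining the fluorine-bearing end of the diene to the carbonyl carbon. C9-O5 forms across the ring from it. C3-C1 rises to a double bond. C6-C3 drops to a single bond, C1-C9 drops to a single bond, and C7-O5 drops to a single bond. The transition state in the calculation is endo.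

So how high is the barrier? And when you say "the barrier", which number do you mean: in which kind of energy, counted from where?

Fix the convention: what follows is electronic energy at ωB97M-V/def2-TZVP on geometries from B3LYP-D3(BJ)/def2-SVP in the gas phase, with each barrier counted from the separated molecules, wherever nothing else is named. On that convention the saddle point stands at a barrier that comes to 24.8 kcal/mol above the separated molecules, in electronic energy at ωB97M-V/def2-TZVP//B3LYP-D3(BJ)/def2-SVP in the gas phase. Bring in zero-point energy and you meet a barrier that comes to 27.3 kcal/mol above the separated molecules, in electronic energy with zero-point energy at ωB97M-V/def2-TZVP//B3LYP-D3(BJ)/def2-SVP in the gas phase. The next kind is enthalpy, with a barrier that comes to 26.0 kcal/mol above the separated molecules, in enthalpy at ωB97M-V/def2-TZVP//B3LYP-D3(BJ)/def2-SVP in the gas phase. Go on to free energy and you arrive at a barrier that comes to 40.8 kcal/mol above the separated molecules, in free energy (harmonic, 1 atm) at ωB97M-V/def2-TZVP//B3LYP-D3(BJ)/def2-SVP in the gas phase.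

What about the soft vibrations? In the treatment of low modes after Grimme, each vibration's entropy lies between that of a harmonic oscillator and that of a free rotor, and the softer the vibration, the closer to the rotor, while zero-point energy and enthalpy stay harmonic. Treated that way, the saddle point stands at a barrier that comes to 41.0 kcal/mol above the separated molecules, in free energy (low modes after Grimme, 1 atm) at ωB97M-V/def2-TZVP//B3LYP-D3(BJ)/def2-SVP in the gas phase. Now change the standard state, and the harmonic treatment gives a barrier that comes to 39.0 kcal/mol above the separated molecules, in free energy (harmonic, 1 M) at ωB97M-V/def2-TZVP//B3LYP-D3(BJ)/def2-SVP in the gas phase. The low-mode treatment then gives a barrier that comes to 39.1 kcal/mol above the separated molecules, in free energy (low modes after Grimme, 1 M) at ωB97M-V/def2-TZVP//B3LYP-D3(BJ)/def2-SVP in the gas phase.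

So far the count began at the separated molecules. Where else can you start? At the complex of the two partners. From there the saddle point stands at a barrier that comes to 26.9 kcal/mol above the complex of the two partners, in electronic energy at ωB97M-V/def2-TZVP//B3LYP-D3(BJ)/def2-SVP in the gas phase. Take free energy again and you meet a barrier that comes to 31.9 kcal/mol above the complex of the two partners, in free energy (harmonic, 1 atm) at ωB97M-V/def2-TZVP//B3LYP-D3(BJ)/def2-SVP in the gas phase. How far apart do the two zeros lie? Counted from the complex of the two partners the barrier in electronic energy at B3LYP-D3(BJ)/def2-SVP in the gas phase is 3.8 kcal/mol higher than counted from the separated molecules. Keep basis-set superposition in mind: with a double-zeta basis, partners that sit close use each other's basis functions, so the complex and the saddle point both come out a few kcal/mol too low relative to the separated molecules.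

Where does the step lead, once the ring is shut? The step ends with a reaction energy that comes to -21.7 kcal/mol between the minima at the two ends of the path, in electronic energy at B3LYP-D3(BJ)/def2-SVP in the gas phase. It also has a reaction energy that comes to -23.8 kcal/mol between the minima at the two ends of the path, in electronic energy at ωB97M-V/def2-TZVP//B3LYP-D3(BJ)/def2-SVP in the gas phase.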